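Take `C1CC[S:4]CC1.CCC[CH2:9][Br:6]>>CCC[CH2:9][S+:4]1CCCCC1.[Br-:6]`. One bond has to be made and one has to be broken: S4-C9 forms and C9-Br6 breaks. The sulfide is a six-membered ring. C9 is the methylene end of a four-carbon chain. S4 carries a formal positive charge in the product, and Br6 a formal negative one. As drawn, from left to right, this step is a bimolecular alkylation of a sulfide by an alkyl halide to a sulfonium salt.

What has to be known before anyone quotes a barrier for this step? Which kind of energy is meant? From which zero is it counted? And how far apart do the numbers for one and the same saddle point stand?

The convention has to come before any number: the level is ωB97M-V/def2-TZVP//B3LYP-D3(BJ)/ma-def2-SVP (with p functions on hydrogen) in a conductor-like polarizable continuum model of acetonitrile and the energies are given in electronic energy, unless something else is named; a barrier is counted from the separated molecules; the geometries were optimised in that medium too. On that footing, the calculation assigns the step a 17.1 kcal/mol barrier in electronic energy above the separated molecules at ωB97M-V/def2-TZVP//B3LYP-D3(BJ)/ma-def2-SVP (with p functions on hydrogen) in a conductor-like polarizable continuum model of acetonitrile.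

Does zero-point energy move that figure? In the calculation, going from electronic energy to electronic energy with zero-point energy at B3LYP-D3(BJ)/ma-def2-SVP (with p functions on hydrogen) in a conductor-like polarizable continuum model of acetonitrile moves the barrier, counted from the separated molecules, by 0.1 kcal/mol, which counts as about the same. What of enthalpy, the next kind of energy to check? Here, going from electronic energy to enthalpy at B3LYP-D3(BJ)/ma-def2-SVP (with p functions on hydrogen) in a conductor-like polarizable continuum model of acetonitrile moves the barrier, counted from the separated molecules, by 0.5 kcal/mol, which counts as about the same.

Free energy is the next thing to ask about, and its treatment has to be named as well. With harmonic vibrations, the step carries a 27.6 kcal/mol barrier in free energy (harmonic, 1 atm) above the separated molecules at ωB97M-V/def2-TZVP//B3LYP-D3(BJ)/ma-def2-SVP (with p functions on hydrogen) in a conductor-like polarizable continuum model of acetonitrile. Put as a shift, going from electronic energy to free energy (harmonic, 1 atm) at B3LYP-D3(BJ)/ma-def2-SVP (with p functions on hydrogen) in a conductor-like polarizable continuum model of acetonitrile raises the barrier, counted from the separated molecules, by 10.5 kcal/mol. The low modes are a further choice to pin down. Treated after Grimme, they give a 29.5 kcal/mol barrier in free energy (low modes after Grimme, 1 atm) above the separated molecules at ωB97M-V/def2-TZVP//B3LYP-D3(BJ)/ma-def2-SVP (with p functions on hydrogen) in a conductor-like polarizable continuum model of acetonitrile.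

One more thing has to be known about any free energy: its standard state. A standard state is the reference concentration or pressure at which each dissolved species is taken to stand when its free energy is quoted. Quoted at the other reference, the harmonic treatment gives a 25.7 kcal/mol barrier in free energy (harmonic, 1 M) above the separated molecules at ωB97M-V/def2-TZVP//B3LYP-D3(BJ)/ma-def2-SVP (with p functions on hydrogen) in a conductor-like polarizable continuum model of acetonitrile. The low modes after Grimme, at that same reference, give a 27.6 kcal/mol barrier in free energy (low modes after Grimme, 1 M) above the separated molecules at ωB97M-V/def2-TZVP//B3LYP-D3(BJ)/ma-def2-SVP (with p functions on hydrogen) in a conductor-like polarizable continuum model of acetonitrile.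

Where does the step lead, once S4-C9 stands and Br6 has gone? The geometry method has a reaction energy in electronic energy between the minima at the two ends of the path at B3LYP-D3(BJ)/ma-def2-SVP (with p functions on hydrogen) in a conductor-like polarizable continuum model of acetonitrile that comes to -11.1 kcal/mol. The step has a reaction energy in electronic energy between the minima at the two ends of the path at ωB97M-V/def2-TZVP//B3LYP-D3(BJ)/ma-def2-SVP (with p functions on hydrogen) in a conductor-like polarizable continuum model of acetonitrile that comes to -10.9 kcal/mol.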